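Start with what is drawn on the ring. The reaction for the trifluoroacetyl member is `O=C(C(F)(F)F)[C:4]1([N+:8](=[O:2])[O-:6])CCC[CH2:9]1>>O=C(C(F)(F)F)[C:4]1=[CH:9]CCC1.[N:8](=[O:2])[OH:6]`. The ring has five carbons. C4 carries two groups, a nitro group and the trifluoroacetyl group, and its ring neighbour C9 carries H9. H9 has to move from C9 to O6, one of the nitro oxygens: H9-C9 breaks and H9-O6 forms. C4-N8 breaks in the same step, and C9-C4 rises to a double bond.

The partner for comparison is `[O:2]=[N+:8]([O-:6])[C:4]1(c2ccccc2)CCC[CH2:9]1`. It has a phenyl group on C4 in place of the trifluoroacetyl group, and the rest of the molecule is as before. The swapped group therefore stands right on a reacting atom, one that loses its bond to N8, and one bond away from C9.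

That leaves plain questions for anyone planning with these two compounds. What does the swap do to the barrier? How far has each bond come at the transition state? What charge sits on the atoms around C4?

Energies come next, and unless something else is named, an energy here is an electronic energy at ωB97M-V/def2-TZVP on geometries from B3LYP-D3(BJ)/def2-SVP in the gas phase and a barrier is counted from the reactant at its lowest located minimum. In the calculation, going from the trifluoroacetyl member to the phenyl member lowers the barrier in electronic energy above the reactant at its lowest located minimum at ωB97M-V/def2-TZVP//B3LYP-D3(BJ)/def2-SVP in the gas phase by 2.9 kcal/mol, from 43.6 kcal/mol to 40.7 kcal/mol. A second pair of barriers comes from the geometry optimisation itself: the barrier in electronic energy above the reactant at its lowest located minimum at B3LYP-D3(BJ)/def2-SVP in the gas phase for the trifluoroacetyl member, 38.7 kcal/mol, is higher than that for the phenyl member, 36.4 kcal/mol.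

Now the transition states, and by bond order is meant the Wiberg bond order in the IAO basis, by charge the IAO charge, at B3LYP-D3(BJ)/def2-SVP. The group was changed on C4. The bond to ask about is therefore C4-N8, the link between that carbon and the nitro group. Set against the two bonds to H9, at the transition state of the trifluoroacetyl member, C4-N8 is further along than H9-O6, and at the transition state of the trifluoroacetyl member, H9-C9 is less advanced than C4-N8. Turning to the phenyl member, at the transition state of the phenyl member, C4-N8 is further along than H9-O6, and at the transition state of the phenyl member, H9-C9 is less advanced than C4-N8. On the position of the saddle point along the path, the transition state is late in both members. For the overall progress of the bonds and for the atoms at the moving hydrogen, the two members are about the same in the mean share of their change in bond order that the three forming and breaking bonds have made, the charge on H9, the charge on C9 and the synchronicity, all at the transition state.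

What about the three atoms at the nitro end? On the carbon bearing the swapped group, the charge on C4 at the transition state of the trifluoroacetyl member, 0.07 e, is more negative than that at the transition state of the phenyl member, 0.14 e. On the nitrogen at the other end of C4-N8, the charge on N8 at the transition state of the trifluoroacetyl member, 0.29 e, is more positive than that at the transition state of the phenyl member, 0.25 e. On the oxygen receiving H9, the charge on O6 at the transition state of the trifluoroacetyl member, -0.31 e, is more positive than that at the transition state of the phenyl member, -0.35 e.

Each step ends in a ring with its new double bond, alongside `O=NO`. Side by side, the reaction energy in electronic energy between the separate, relaxed molecules of the two sides at ωB97M-V/def2-TZVP//B3LYP-D3(BJ)/def2-SVP in the gas phase for the phenyl member, 17.0 kcal/mol, is higher than that for the trifluoroacetyl member, 12.6 kcal/mol.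

Does the barrier go along with the charge on N8 at the transition state?

In this pair the lower barrier in electronic energy above the reactant at its lowest located minimum at ωB97M-V/def2-TZVP//B3LYP-D3(BJ)/def2-SVP in the gas phase goes with the less positive charge on N8 at the transition state.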